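Start at the reactant end of the path, before any bond has started to change. Two molecules are present there, and the reaction as drawn is `c1ccc(O[C:4]([CH:10]=[C:7]=[O:9])=[O:6])cc1.C[C:2]#[CH:5]>>C[c:2]1[o:6][c:4](Oc2ccccc2)[cH:10][c:7](=[O:9])[cH:5]1`. As drawn, from left to right, this step is a [4+2] cycloaddition of an alpha-oxoketene with an alkyne to a 4H-pyran-4-one.

Take the ketene `c1ccc(O[C:4]([CH:10]=[C:7]=[O:9])=[O:6])cc1` atom by atom. A chain of three carbons runs through it. C4 is the carbonyl carbon of a phenyl ester: it holds O6 by a double bond and carries the phenoxy group through the ester oxygen. C10 is a carbon with one hydrogen, joined to C4 by a single bond and to C7 by a double bond. C7 is the ketene carbon, and it holds O9 by a double bond. The phenyl ring stands on the ester oxygen, one atom away from C4.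

The other molecule, `C[C:2]#[CH:5]`, is propyne. Its two triple-bonded carbons carry different groups: C2 bears the methyl group and C5 bears a hydrogen.

What has to happen can be read from these atoms. O6 of the ester carbonyl bonds to C2, the alkyne carbon with the methyl group, so O6-C2 forms. C7 bonds to C5, the alkyne carbon with the hydrogen, so C7-C5 forms. These are the two new bonds, and each links one molecule to the other. No bond breaks in this step; the others change order. Around the new ring, O6-C4 drops to a single bond, C4-C10 rises to a double bond and C10-C7 drops to a single bond. C2-C5 goes from a triple bond to a double bond. O9 ends up as the ketone oxygen on C7.

The product is `C[c:2]1[o:6][c:4](Oc2ccccc2)[cH:10][c:7](=[O:9])[cH:5]1`, with a six-membered ring of five carbons and one oxygen. In that ring the methyl group stands on C2, the phenoxy group on C4, and one hydrogen each on C10 and C5. The ring oxygen O6 is bonded to both C2 and C4.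

How far have O6-C2 and C7-C5 come at the saddle point?

A bond's progress is the share made of its change in Wiberg bond order from end to end of the path; the energies, electronic, in the gas phase, at B3LYP-D3(BJ)/def2-SVP, count from the complex of the two partners. The step has a barrier of 19.4 kcal/mol and a reaction energy of -44.4 kcal/mol. The saddle point has O6-C2 at 2.37 Å (bond order 0.10) and C7-C5 at 1.91 Å (bond order 0.45). At the saddle point the two forming bonds have come 26% of their way on the mean; its class, 244 steps computed alike, has a median of 24%, with eight of ten from 15% to 27%: this step lies at the upper edge of that span, within a point of its end. Halved at the median of their reaction energies, -58.4 kcal/mol, these steps show a median of 23% at the saddle points of the more downhill half and of 25% in the other half: in this class the bonds have come less far at the saddle points of the more downhill steps; this step is of the less downhill half. Its class beside two others computed alike, in the order of their median reaction energies; each gives that median and the median of how far the bonds have come at the saddle points: this step's class, 244 steps: -58.4 kcal/mol, 24%; a [4+2] cycloaddition of an alpha-oxoketene with a carbonyl compound to a 1,3-dioxin-4-one, 136 steps: -22.6 kcal/mol, 24%; a 1,2-shift of silicon from carbon to oxygen in an acylsilane, 50 steps: +32.5 kcal/mol, 56%. In 0 of every 100 steps of this step's class the bond that stands in O6-C2's place is further along at the saddle point than the one in C7-C5's, in 67 the other way round; in 33 the two are level or no call can be made; in this step C7-C5 is the further along. In this step's class the bonds have come within 9 points of the class's median in eight of ten or more of the steps: so much to allow for on a next step of the class; less far the more downhill that next step is.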